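`CO[C:9](=O)[C@:2]1(C)[CH:4]=[CH:3][CH:6]=[C:5]1C(F)F>>CO[C:9](=O)[C@H:4]1[C:2](C)=[C:5](C(F)F)[CH:6]=[CH:3]1`

`CO[C:9](=O)[C@@:2]1(C)[CH:4]=[CH:3][CH:6]=[C:5]1OC(C)C>>CO[C:9](=O)[C@@H:4]1[C:2](C)=[C:5](OC(C)C)[CH:6]=[CH:3]1`

The two reactions shown share their class: either one, taken from left to right as drawn, is a [1,5]-sigmatropic shift of an acyl group around a cyclopentadiene ring.

One group on C5 separates the two structures: the difluoromethyl member carries a difluoromethyl group there, and the isopropoxy member carries an isopropoxy group. In both members, the left-hand side is a cyclopentadiene ring with double bonds at C4-C3 and C6-C5. Its C2 holds a methyl group and the ester group, attached through the carbonyl carbon C9. The right-hand side is an isomer in which the ester group stands on C4 and C2 holds the methyl group alone. The new bond is C9-C4, and C9-C2 is lost. Around the ring, C2-C5 rises to a double bond and C3-C6 rises to a double bond, while C4-C3 drops to a single bond and C6-C5 drops to a single bond. The changed group stands on C5 on both sides, and C5 is itself an atom whose ring bonds change. On the left-hand side, C5 is next to C2, the carbon holding C9. On the right-hand side, C5 is double-bonded to C2 and two ring bonds from C4, the carbon now holding C9.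

The reaction energies compared are electronic ones, from the single level B3LYP-D3(BJ)/def2-SVP; the four numbers rest on the structures optimised in the gas phase; a difference of 1.0 kcal/mol or less is too close to call; above that, the lower reaction energy is the more negative or less positive one; a reaction energy is, for both members, the difference between the reactant and the product, each at its lowest located minimum, left-hand side subtracted from right-hand side.

The reaction energies in the gas phase are 0.9 kcal/mol (the difluoromethyl member) and -0.2 kcal/mol (the isopropoxy member), so that the isopropoxy member lies 1.1 kcal/mol lower.

The difluoromethyl member has a reaction energy of 0.7 kcal/mol in a conductor-like polarizable continuum model of toluene, the isopropoxy member one of -0.3 kcal/mol; with a difference of 1.0 kcal/mol no lower member is named.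

Run the isopropoxy member's reaction forwards and the difluoromethyl member's backwards, on paper: the energy of that exchange is the isopropoxy member's reaction energy less the difluoromethyl member's.

From the gas phase to the conductor-like model of toluene, -0.2 kcal/mol is the shift of the difluoromethyl member's reaction energy and -0.1 kcal/mol that of the isopropoxy member's; the difference was -1.1 kcal/mol and becomes -1.0 kcal/mol: a change of 0.1 kcal/mol.

For 126 pairs from 121 reactions of the class, signs aside, the median is 0.2 kcal/mol for a reaction energy's shift and 0.1 kcal/mol for a difference's change, and 0.3 kcal/mol bounds the change in eight pairs out of ten; ranking is possible in the gas phase for 60 pairs: in the conductor-like model of toluene the ranking comes out the same in 56, opposite in none, too close to call in 4; this pair was itself counted.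

If the pair is a new one of this class, take the difference in the conductor-like model of toluene to be its value in the gas phase: within 0.3 kcal/mol of that value eight times out of ten; the ranking is kept in 56 of 60 ranked pairs; one reaction energy alone shifts by 0.2 kcal/mol in the median, at least double the 0.1 kcal/mol of a difference; agreement between the two settings is counted; the accuracy of the continuum model is a separate matter.

For this pair the rule is off by 0.1 kcal/mol, a miss within the 0.3 kcal/mol that covers eight pairs in ten; the ranking that can be given in the gas phase, with the isopropoxy member lower, is too close to call in the conductor-like model of toluene.

How often such an estimate holds was counted on some computed cases of the class; for further cases it may hold less often.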